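`C[Si](C)(C)[C@:6]1(C)[CH:3]=[CH:4][O:7]1>>C[Si](C)(C)/[C:6](C)=[CH:3]\[CH:4]=[O:7]`

`C[C@@:6]1(c2c(F)c(F)c(F)c(F)c2F)[CH:3]=[CH:4][O:7]1>>C/[C:6](c1c(F)c(F)c(F)c(F)c1F)=[CH:3]/[CH:4]=[O:7]`

The two reactions drawn here belong to one class: read from left to right, each is a four-electron ring opening of a 2H-oxete.

The single change between the two structures is the group on C6. The trimethylsilyl member carries a trimethylsilyl group there, bound through silicon. The pentafluorophenyl member carries a pentafluorophenyl group, bound through one carbon of a benzene ring whose other five carbons each bear a fluorine. The rest of the two reactants is identical. Each contains a four-membered ring of C6, C3, C4 and O7. C3 and C4 are joined by a double bond, and each bears one hydrogen. O7 links C4 to C6. C6 is the saturated ring carbon, and it also bears a methyl group. In both members the ring opens by breaking O7-C6, and no bond forms between atoms that were previously unconnected. O7-C4 rises to a double bond, C3-C6 rises to a double bond, and C4-C3 drops to a single bond. The changed group therefore sits directly on an atom that loses a bond, C6, and it remains attached to that atom throughout. Each product is an open-chain unsaturated aldehyde. C4, with its hydrogen and O7, forms the aldehyde group and is attached to C3. C3 is joined by a double bond to C6, which still bears the methyl group and the changed group.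

At 1.0 kcal/mol or less a gap counts as too close to call; each structure is optimised at B3LYP-D3(BJ)/def2-SVP, and the harmonic frequencies are computed on it at the same level; for either member a barrier is the height above the reactant at its lowest located minimum; all barriers here come from one level, B3LYP-D3(BJ)/def2-SVP, in the gas phase; a zero-point-corrected energy holds the electronic energy and the zero-point energy of the harmonic vibrations. In electronic energy the calculation gives 20.1 kcal/mol for the trimethylsilyl member and 23.9 kcal/mol for the pentafluorophenyl member: the two lie 3.8 kcal/mol apart, and the trimethylsilyl member has the lower barrier. In the zero-point-corrected energy the barrier is 18.5 kcal/mol for the trimethylsilyl member and 22.0 kcal/mol for the pentafluorophenyl member: the two lie 3.5 kcal/mol apart, and the trimethylsilyl member has the lower barrier. Between electronic energy and the zero-point-corrected energy the two barriers move by -1.6 kcal/mol (the trimethylsilyl member) and -1.9 kcal/mol (the pentafluorophenyl member); with its sign, as the pentafluorophenyl member's barrier less the trimethylsilyl member's, the gap reads +3.8 kcal/mol and then +3.5 kcal/mol: a move of 0.3 kcal/mol. Across 368 counted pairs of 264 reactions in this class, barriers move by 1.8 kcal/mol in the median, gaps by 0.1 kcal/mol, each taken without its sign; in eight of ten pairs the gap moves by 0.3 kcal/mol at most; among the 296 pairs with a called gap in electronic energy the order is the same in the zero-point-corrected energy for 291, the other way round for none and too close to call for 5; the count takes in this pair too. Where a further pair of the class comes in, the gap in electronic energy stands for the gap in the zero-point-corrected energy, give or take 0.3 kcal/mol in eight cases of ten; a barrier by itself moves by 1.8 kcal/mol in the median, at least twice as far as a gap (0.1 kcal/mol); the 0.3 kcal/mol comes from the spread of the gaps' moves and says nothing of the error of the harmonic treatment. For this pair the gap's move is 0.3 kcal/mol: within the 0.3 kcal/mol that covers eight cases of ten; the order of the two holds, with the trimethylsilyl member the lower in electronic energy as in the zero-point-corrected energy.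

How often such an estimate holds was counted on some computed cases of the class; for further cases it may hold less often.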